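Bonds to sort out in `CS[C:3](=[S:5])[O:1][c:6]1ccc(-c2cccnc2)cc1>>CS[C:3]([S:5][c:6]1ccc(-c2cccnc2)cc1)=[O:1]`: C6-S5 forms and C6-O1 breaks. The step drawn here, read from left to right, is a 1,3 shift of an aryl group from oxygen to sulfur in O-aryl thiono compounds. Reading the two sides: on the left, C6 of the aryl ring is bonded to O1, O1 is joined to C3, and C3 carries S5 as a double bond plus a methylthio group. On the right, C6 is bonded to S5, S5 is joined to C3, and O1 stands on C3 as a carbonyl oxygen. O1-C3 rises to a double bond and C3-S5 drops to a single bond. The methylthio group stays on C3 on both sides, and the pyridine ring stays para to C6 on the aryl ring.

Note for later: the saddle point and the minima on both sides were optimised at B3LYP-D3(BJ)/def2-SVP, and each other level below is a single point on those structures. Open questions: how high is the saddle point above the reactant? How far apart do the levels put it, with another basis set and with another functional? Here the level is B3LYP-D3(BJ)/def2-SVP in the gas phase, energies are told in electronic energy and a barrier is measured from the reactant at its lowest located minimum, save where something else is named.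

The geometry's own level brings a barrier of 39.9 kcal/mol above the reactant at its lowest located minimum, in electronic energy at B3LYP-D3(BJ)/def2-SVP in the gas phase. Swapping the basis set, the calculation arrives at a barrier of 37.7 kcal/mol above the reactant at its lowest located minimum, in electronic energy at B3LYP-D3(BJ)/def2-TZVP//B3LYP-D3(BJ)/def2-SVP in the gas phase. A second functional on that basis set yields a barrier of 38.5 kcal/mol above the reactant at its lowest located minimum, in electronic energy at PBE0-D3(BJ)/def2-TZVP//B3LYP-D3(BJ)/def2-SVP in the gas phase. A third functional, back on the original basis set, comes out with a barrier of 44.1 kcal/mol above the reactant at its lowest located minimum, in electronic energy at ωB97X-D/def2-SVP//B3LYP-D3(BJ)/def2-SVP in the gas phase.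

Then the product end of the step, in the same sequence of levels. Here the geometry's own level brings a reaction energy that comes to -13.6 kcal/mol between the reactant and the product, each at its lowest located minimum, in electronic energy at B3LYP-D3(BJ)/def2-SVP in the gas phase. The swapped basis set yields a reaction energy that comes to -16.0 kcal/mol between the reactant and the product, each at its lowest located minimum, in electronic energy at B3LYP-D3(BJ)/def2-TZVP//B3LYP-D3(BJ)/def2-SVP in the gas phase. With the second functional there is a reaction energy that comes to -15.9 kcal/mol between the reactant and the product, each at its lowest located minimum, in electronic energy at PBE0-D3(BJ)/def2-TZVP//B3LYP-D3(BJ)/def2-SVP in the gas phase. The third functional closes the set with a reaction energy that comes to -13.4 kcal/mol between the reactant and the product, each at its lowest located minimum, in electronic energy at ωB97X-D/def2-SVP//B3LYP-D3(BJ)/def2-SVP in the gas phase.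

Now back to the saddle point, and how far each single-point level stands from the geometry's own. Taking the basis set swap, from B3LYP-D3(BJ)/def2-SVP to B3LYP-D3(BJ)/def2-TZVP//B3LYP-D3(BJ)/def2-SVP the barrier, counted from the reactant at its lowest located minimum, falls by 2.2 kcal/mol; both barriers are in electronic energy in the gas phase. For the second functional, from B3LYP-D3(BJ)/def2-SVP to PBE0-D3(BJ)/def2-TZVP//B3LYP-D3(BJ)/def2-SVP the barrier, counted from the reactant at its lowest located minimum, falls by 1.4 kcal/mol; both barriers are in electronic energy in the gas phase. And for the third, from B3LYP-D3(BJ)/def2-SVP to ωB97X-D/def2-SVP//B3LYP-D3(BJ)/def2-SVP the barrier, counted from the reactant at its lowest located minimum, rises by 4.2 kcal/mol; both barriers are in electronic energy in the gas phase.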